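How high is the barrier of the step `Nc1c[c:5]([Cl:8])nc([S@+]([O-])Cc2ccc3ccccc3c2)n1.C1CCC[NH:6]1>>Nc1c[c:5]([NH+:6]2CCCC2)nc([S@+]([O-])Cc2ccc3ccccc3c2)n1.[Cl-:8]`, and how long are C5-N6 and C5-Cl8 at its transition state?

The forecaster thought that the ring nitrogen of the pyrrolidine would attack C5 and that chloride would leave, giving an ammonium-substituted ring. It reasoned that no base would be there to remove the proton from N6, so the step should separate charge, and it judged this separation to be the main cost. The forecaster argued that the neighbouring ring nitrogen should activate C5 and that both ring nitrogens should share the negative charge growing in the ring. It expected the sulfinyl group between those nitrogens to help further, while the amino group should reduce the electrophilicity of C5 in part. The forecaster assumed that the hydrogen on N6 should lean toward the departing chloride, which should ease the charge separation and bring the barrier down. It also expected the tighter transition state to add a small free energy penalty. The forecaster pictured a transition state in which C5-N6 would be formed but would stay longer than a normal single bond. It expected C5-Cl8 to be clearly stretched, since chloride should begin to take up the charge.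

The step is an attack by a neutral amine on a chlorine-bearing heteroaryl carbon.

OrbMol v2 (a neural network potential) supplied both geometries and energies. In what comes next, the zero is the complex of both partners, in gas-phase free energy (298 K, 1 atm, Grimme's treatment of low modes), unless noted.

The computation shows a 20.0 kcal/mol barrier; the blind forecast of 29.0 kcal/mol for the barrier was 9.0 kcal/mol too high. The step as a whole has a reaction energy that comes to -18.1 kcal/mol from start to end of the path, where the products stay together as an ion pair. The barrier rests on a single starting conformer.

How far have the two bonds changed? GFN2-xTB supplied the Wiberg bond orders and the charges. The calculation shows C5-N6 with a bond order of 0.51 in the transition structure and C5-Cl8 with a bond order of 0.85.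

Take the new bond: the optimised structures have C5-N6 of length 1.45 Å at the end of the path and a C5-N6 distance of 1.80 Å at the saddle. The guess of 1.70 Å for C5-N6 lay 0.10 Å too short.

Then the bond to chlorine, with C5-Cl8 at 1.74 Å at the path's reactant end and a C5-Cl8 distance of 1.83 Å at the saddle point. The forecast of 2.15 Å for C5-Cl8 lay 0.32 Å too long. The potential stands in for ωB97M-V with def2-TZVPD. To match DFT on steps of this kind, the energy of the saddle point was lowered by three tenths of a kcal/mol.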